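Let us start with what is drawn. The first partner, `Br[c:7]1o[cH:2][cH:3][cH:5]1`, is a five-membered ring with one oxygen, and that oxygen links C7 and C2. C7 carries the bromine; C2, C3 and C5 each carry a hydrogen. The second partner, `CC/[CH:1]=[CH:6]/C=O`, has the C1-C6 double bond, with an ethyl group on C1 and the aldehyde group on C6. In the product `CC[C@H:1]1[C@@:7]2(Br)O[C@H:2]([CH:3]=[CH:5]2)[C@@H:6]1C=O` C7-C1 is a new bond and C2-C6 is a new bond. C7-C5 drops to a single bond, C3-C2 drops to a single bond, C1-C6 drops to a single bond, and C5-C3 rises to a double bond. The reacting atoms form a ring of six atoms at the transition state, which is endo, with the aldehyde's carbonyl group s-cis to the C1-C6 double bond.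

What would we say about the energies with the structures alone? The forecaster reasoned that the oxygen ring gives up its cyclic stabilisation and should be a poor four-carbon partner. It reasoned that the bromine pulls electron density away from C7, and that joining C7 to the ethyl-bearing C1 should be the less natural pairing. The forecaster thought the aldehyde would help, while the ethyl group was expected to push the barrier up. For the reaction energy, the forecaster argued that two sigma bonds replace two pi bonds, but that the cost to the ring and the tight bridged product should leave only a mildly negative value.

Now we need a convention: unless something else is named, an energy here is an electronic energy at ωB97M-V/def2-TZVP on geometries from B3LYP-D3(BJ)/def2-SVP in the gas phase, and a barrier is counted from the separated molecules. For our saddle point the calculation gives a barrier of 21.1 kcal/mol in electronic energy above the separated molecules at ωB97M-V/def2-TZVP//B3LYP-D3(BJ)/def2-SVP in the gas phase. On the climb, the blind forecast of 30.0 kcal/mol for the barrier in electronic energy above the separated molecules at ωB97M-V/def2-TZVP//B3LYP-D3(BJ)/def2-SVP in the gas phase came out 8.9 kcal/mol too high. Across the whole step we have a -13.3 kcal/mol reaction energy in electronic energy between the separate, relaxed molecules of the two sides at ωB97M-V/def2-TZVP//B3LYP-D3(BJ)/def2-SVP in the gas phase. The blind forecast of -9.0 kcal/mol for the reaction energy in electronic energy between the separate, relaxed molecules of the two sides at ωB97M-V/def2-TZVP//B3LYP-D3(BJ)/def2-SVP in the gas phase came out 4.3 kcal/mol too high.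

That same saddle point carries other numbers too: keeping the structures of the saddle point and of the minima on both sides as B3LYP-D3(BJ)/def2-SVP gave them, the barrier in electronic energy above the separated molecules in the gas phase is 16.9 kcal/mol at B3LYP-D3(BJ)/def2-SVP, 21.3 kcal/mol at B3LYP-D3(BJ)/def2-TZVP, 14.0 kcal/mol at PBE0-D3(BJ)/def2-SVP and 21.1 kcal/mol at ωB97M-V/def2-TZVP. Against the level of the geometry itself, in electronic energy in the gas phase, the change from B3LYP-D3(BJ)/def2-SVP to B3LYP-D3(BJ)/def2-TZVP//B3LYP-D3(BJ)/def2-SVP raises the barrier, counted from the separated molecules, by 4.4 kcal/mol. With the other functional, in electronic energy in the gas phase, the change from B3LYP-D3(BJ)/def2-SVP to PBE0-D3(BJ)/def2-SVP//B3LYP-D3(BJ)/def2-SVP lowers the barrier, counted from the separated molecules, by 2.9 kcal/mol. Then we surround the molecules with a medium: going from the gas phase to a conductor-like polarizable continuum model of toluene at B3LYP-D3(BJ)/def2-SVP, in electronic energy, moves the barrier, counted from the separated molecules, by 0.4 kcal/mol, which counts as about the same. For the second toluene model, going from the gas phase to the SMD (solvation model based on density) continuum model of toluene at B3LYP-D3(BJ)/def2-SVP, in electronic energy, raises the barrier, counted from the separated molecules, by 1.3 kcal/mol. In acetonitrile, going from the gas phase to a conductor-like polarizable continuum model of acetonitrile at B3LYP-D3(BJ)/def2-SVP, in electronic energy, moves the barrier, counted from the separated molecules, by 0.8 kcal/mol, which counts as about the same. Finally, going from the gas phase to the SMD (solvation model based on density) continuum model of acetonitrile at B3LYP-D3(BJ)/def2-SVP, in electronic energy, raises the barrier, counted from the separated molecules, by 1.1 kcal/mol.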